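`FC(F)(F)[C:1]#[N+:6][S-:3].C[N:2]=[CH2:7]`

Notes to self on one pair of ring closures. What stays the same: the partner `[CH2:7]=[N:2]C`, with N2 carrying a methyl group and C7 as its methylene end, and the chain of three atoms on the other side, C1, N6 and S3, with a formal plus on N6 and a formal minus on S3. Drawn out, the trifluoromethyl reaction is `FC(F)(F)[C:1]#[N+:6][S-:3].C[N:2]=[CH2:7]>>C[N:2]1[C:1](C(F)(F)F)=[N:6][S:3][CH2:7]1` and the hydrogen reaction is `[CH:1]#[N+:6][S-:3].C[N:2]=[CH2:7]>>C[N:2]1[CH:1]=[N:6][S:3][CH2:7]1`. In both, C1-N2 forms and S3-C7 forms, a ring closes, C1-N6 drops from a triple to a double bond, and N2-C7 drops to a single bond.

What changes is the group on C1: trifluoromethyl in `FC(F)(F)[C:1]#[N+:6][S-:3]`, hydrogen in `[CH:1]#[N+:6][S-:3]`. C1 gains a bond, and the group stands right on it. S3, the other atom of the chain that gains a bond, sits two bonds away from C1. Questions to carry along: what happens to the barrier when the group is swapped? Which of the two new bonds answers at the transition state, the one at the group's own carbon or the one at the other end of the chain?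

Barrier next. Here the level is ωB97M-V/def2-TZVP//B3LYP-D3(BJ)/def2-SVP in the gas phase, energies are told in electronic energy and a barrier is measured from the separated molecules, save where something else is named. From the hydrogen member to the trifluoromethyl member the barrier in electronic energy above the separated molecules at ωB97M-V/def2-TZVP//B3LYP-D3(BJ)/def2-SVP in the gas phase goes down by 4.9 kcal/mol, from 4.0 kcal/mol to -0.9 kcal/mol.

Now the transition states, one bond at a time. The group stands on C1. The next bond to ask about is C1-N2: how long is it, and how far has it come? The bond orders are of Wiberg's kind, in the IAO basis, at B3LYP-D3(BJ)/def2-SVP. The two members are about the same in the C1-N2 distance and the share of its change in bond order that C1-N2 has made, all at the transition state.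

Then S3-C7, at the other end of the chain. How far apart do its two atoms stand? In the calculation, S3-C7 at the transition state of the trifluoromethyl member, 3.12 Å, is longer than that bond at the transition state of the hydrogen member, 2.89 Å. How much of its change in bond order has happened? Here the share of its change in bond order that S3-C7 has made at the transition state of the hydrogen member, 18%, is larger than that at the transition state of the trifluoromethyl member, 12%. Where do the two members sit on the path as a whole? The transition state is early in both members.

Where does each step end? At the product end, the reaction energy in electronic energy between the separate, relaxed molecules of the two sides at ωB97M-V/def2-TZVP//B3LYP-D3(BJ)/def2-SVP in the gas phase for the hydrogen member, -51.5 kcal/mol, is higher than that for the trifluoromethyl member, -58.4 kcal/mol. And the barriers at the level of the geometries? The barrier in electronic energy above the separated molecules at B3LYP-D3(BJ)/def2-SVP in the gas phase for the trifluoromethyl member, -4.8 kcal/mol, is lower than that for the hydrogen member, 0.2 kcal/mol.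

Does the S3-C7 distance go along with the barrier here? In this pair the lower barrier in electronic energy above the separated molecules at ωB97M-V/def2-TZVP//B3LYP-D3(BJ)/def2-SVP in the gas phase goes with the longer S3-C7 distance at the transition state.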